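At the reactant end of the path, before any bond has started to change, there is one molecule, `O=[S:4]1(=O)[CH2:3][CH:2]=[CH:6][C@@H:5]1c1ccccc1F`. It is a ring of five atoms. Going round it, S4 is bonded to C3, C3 to C2, C2 to C6, C6 to C5, and C5 back to S4. Sulfur carries two doubly bonded oxygens, and the one carbon-carbon double bond of the ring joins C2 and C6.

What does this molecule become? The whole change is drawn as `O=[S:4]1(=O)[CH2:3][CH:2]=[CH:6][C@@H:5]1c1ccccc1F>>O=[S:4]=O.Fc1ccccc1/[CH:5]=[CH:6]/[CH:2]=[CH2:3]`. The step drawn here, read from left to right, is a cheletropic loss of sulfur dioxide from a 3-sulfolene to a diene. Two molecules leave the step: sulfur dioxide, `O=S=O`, and the open-chain diene, `C=C/C=C/c1ccccc1F`.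

Which bonds to sulfur are lost? Both of the ring's bonds to S4 go: C3-S4 breaks and C5-S4 breaks. These are the two bonds that break, and the drawn structures show no new sigma bond in their place. S4 keeps its two oxygens and departs with them, and the four carbons stay linked as the chain C3, C2, C6, C5.

What becomes of that carbon chain? In the ring its double bond stands in the middle, between C2 and C6. In the diene the double bonds stand at the two ends of the chain. C3-C2 rises to a double bond. C6-C5 rises to a double bond. C2-C6 drops to a single bond.

What do the reacting atoms bear? C3 is a methylene carbon, with two hydrogens beside its bonds to S4 and C2, and in the diene it is the methylene end of the chain. C2 and C6 carry one hydrogen each. C5 carries one hydrogen and a fluorophenyl group, and it is the ring's stereocentre. The fluorine stands on the aromatic carbon next to the one bonded to C5. In the diene the fluorophenyl group is still on C5, which is now a doubly bonded carbon and no longer a stereocentre.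

Are the two breaking bonds alike as drawn? They differ at their carbon ends: C3-S4 runs to the methylene carbon, and C5-S4 runs to the carbon with the fluorophenyl group.

Energies are electronic, at B3LYP-D3(BJ)/def2-SVP in the gas phase, counted from the minimum at the reactant end of the path; how far a bond has come means the share made of its change in Wiberg bond order between the path's two ends. The step has a barrier of 15.4 kcal/mol and a reaction energy of -2.3 kcal/mol. The saddle point has C3-S4 at 2.21 Å (bond order 0.40) and C5-S4 at 2.41 Å (bond order 0.28). The 408 steps of its class, computed alike, have a median of 54% for how far the two breaking bonds have come at the saddle point, and eight of ten lie between 50% and 58%; here it is 54% on the mean: this step lies inside that span. Cut in two at their median reaction energy, +1.1 kcal/mol, these steps stand so: the half with the lower reaction energies has its saddle points at a median of 54%, the other half at 55%: within a point of each other: in this class the two halves do not part; this step is of the half with the lower reaction energies. From class to class: of the 87 classes computed alike, the third whose median reaction energies are the most downhill (-107.9 kcal/mol to -31.5 kcal/mol) has its classes' saddle points at a median of 27%, the middle third 39%, the third at the uphill end (-9.5 kcal/mol to +39.7 kcal/mol) 51%; this step's class, at +1.1 kcal/mol, is of the last third; for related steps textbooks know this direction, the more downhill the earlier the saddle point, as the Hammond postulate. Eight of ten or more of the steps of this step's class keep within 4 points of its median; allow for as much on a next step of the class. B3LYP-D3(BJ)/def2-SVP puts this step's barrier too low: on the same geometries ωB97M-V/def2-TZVP gives 29.0 kcal/mol. For steps of this kind ωB97M-V/def2-TZVP puts the reaction energy about 13 kcal/mol higher than B3LYP-D3(BJ)/def2-SVP does, which would make it about +11 kcal/mol for this step. In electronic energy the step is therefore uphill, not downhill. At ωB97M-V/def2-TZVP the median reaction energy for this step's class would be about +14 kcal/mol in place of +1.1 kcal/mol.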